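The bonds to be made and broken are named by the atom labels of the reaction `NC(N)[N:9]=[C:8]=O.C[CH3:3]>>C[CH2:3][C:8](=O)[NH:9]C(N)N`. The steps of one class all share one pattern of changing bonds between the same elements; in this step a carbon-carbon bond forms, a hydrogen-nitrogen bond forms, a carbon-hydrogen bond breaks and a carbon-nitrogen double bond becomes a single bond; the members are steps that start from two molecules, taken from a public data set and computed anew. Of a structure only the changing bonds, and which of them have an atom in common, decide on membership; 10 non-hydrogen atoms is the largest member's size. The molecule on the left is an isocyanate. Its nitrogen, N9, is double-bonded to C8 and also bears a saturated carbon, which carries two amino groups and one hydrogen. C8 bears N9 and a doubly bonded oxygen, and has no hydrogen. The partner is ethane, in which C3 bears a methyl group and three hydrogens, one of them H3. C3-C8 forms, joining the ethane carbon to the isocyanate carbon. C3-H3 breaks, and H3 passes to the nitrogen, where N9-H3 forms. N9-C8 drops to a single bond. The two fragments of ethane thus arrive on the two atoms of that one bond. At the saddle point the reacting atoms C3, C8, N9 and H3 form a ring of four atoms. The product is an amide: C8 now bears an ethyl group through the new bond to C3, and N9 now bears the former H3. Electronic energies in the gas phase, barriers from the separated molecules; both levels on geometries from B3LYP-D3(BJ)/def2-SVP. At B3LYP-D3(BJ)/def2-SVP this step's barrier is 66.9 kcal/mol, at ωB97M-V/def2-TZVP 68.7 kcal/mol: a move by +1.8 kcal/mol. The class's own record, 76 steps computed alike: a median move of +3.7 kcal/mol, eight of ten from +1.5 kcal/mol to +6.8 kcal/mol: this step lies inside that span. What carries over to a next step computed alike is the barrier at B3LYP-D3(BJ)/def2-SVP plus the class's median, with an allowance of 3.1 kcal/mol, as an estimate of the barrier at ωB97M-V/def2-TZVP: the sum lay that near in eight of ten or more of the steps counted. This step's own barriers, 66.9 kcal/mol at B3LYP-D3(BJ)/def2-SVP and 68.7 kcal/mol at ωB97M-V/def2-TZVP, differ by 1.8 kcal/mol; with the median added the sum reads 70.6 kcal/mol and misses by 1.9 kcal/mol: within the allowance; here the barrier at B3LYP-D3(BJ)/def2-SVP taken as it is lies nearer than the sum. This step is one of the 76 steps counted.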